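Which bonds are made and broken in `COc1ccc[c:9]([O:3]/[C:1](C)=[N:7]/C)c1>>COc1ccc[c:9]([N:7](C)[C:1](C)=[O:3])c1`? One bond forms, C9-N7, and one breaks, C9-O3.

As drawn, from left to right, this step is a Chapman rearrangement.

What is the reactant? It is an imidate, a neutral molecule with no formal charge on any atom. Its central carbon, C1, carries a methyl group, a single bond to O3 and a double bond to N7. N7 carries another methyl group and no hydrogen. O3 links C1 to C9, a carbon of a six-membered benzene ring.

What else sits on that ring? It has one further substituent, a methoxy group, on the carbon meta to C9. A single ring carbon bearing hydrogen stands between C9 and the methoxy carbon, and the other ring positions also carry hydrogen. No bond of the methoxy group changes, and each methyl group stays on its own atom, C1 or N7.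

Which other bonds change? Two bonds among the same three atoms change their order, and neither is made or broken. O3-C1 rises to a double bond. C1-N7 drops to a single bond.

Which atoms does the change touch? There are four of them. In the reactant they form a chain, C9, O3, C1, N7, and C9-N7 forms between its two ends.

What is new in the product? It is a neutral tertiary amide and an isomer of the reactant. N7 now bears the aromatic ring, its methyl group and C1, while O3 is bonded to C1 alone.

Counted from the reactant at its lowest located minimum; in this class one molecule passes through the saddle point; all at B3LYP-D3(BJ)/def2-SVP in the gas phase, the geometries and harmonic frequencies too. Zero-point energy is what a molecule's vibrations keep at absolute zero; a barrier takes in its change from starting point to saddle point. This reaction's barrier: 41.4 kcal/mol in electronic energy, 39.6 kcal/mol with zero-point energy; the correction is -1.8 kcal/mol. Four in five of 127 counted reactions of the class show a correction from -1.9 kcal/mol to -1.4 kcal/mol, median -1.7 kcal/mol. Taking 1.7 kcal/mol off the electronic barrier of each of these reactions gave the one with zero-point energy to within 0.3 kcal/mol in at least four cases in five: the margin to keep. What the median correction gives here, 39.7 kcal/mol, misses the computed 39.6 kcal/mol by 0.1 kcal/mol: inside the margin.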